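What is the barrier of this step, and how does its value shift with the level of theory and the medium?

The alkene `F[C:6]1=[CH:9]CCC1` is a five-carbon ring. Its double bond joins C6, which bears the fluorine, to C9, which bears one hydrogen. The peracid `[O:3]=[C:1]([O:8][OH:10])C1CC1` has a cyclopropyl group on C1. C1 also bears O3 and O8, O8 is joined to O10, and O10 carries H10. The drawn change is `F[C:6]1=[CH:9]CCC1.C1CC1[C:1](=[O:3])[O:8][OH:10]>>F[C@:6]12CCC[C@H:9]1[O:10]2.C1CC1[C:1]([OH:3])=[O:8]`. The step drawn here, read from left to right, is an epoxidation of an alkene by a peracid (the Prilezhaev reaction). C6-O10, C9-O10 and H10-O3 form, while O10-H10 and O10-O8 break. C6-C9 drops to a single bond, C1-O3 drops to a single bond, and O8-C1 rises to a double bond.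

The forecaster reasoned that the fluorine should make the double bond a mildly poorer nucleophile toward the peroxy oxygen. It reasoned that the cyclopropyl group should make the peracid a somewhat weaker electrophile. The forecaster expected a barrier somewhat above that of a simple alkene with a plain alkyl peracid. The forecaster expected a strongly exothermic step, with a weak oxygen-oxygen bond and a carbon-carbon pi bond traded for two carbon-oxygen sigma bonds and a stronger carbonyl. It thought that the fluorine on the epoxide carbon would weaken the ring and trim the exothermicity slightly.

Here the level is ωB97M-V/def2-TZVP//B3LYP-D3(BJ)/def2-SVP in the gas phase, energies are told in electronic energy and a barrier is measured from the separated molecules, save where something else is named. The calculation gives a 21.0 kcal/mol barrier above the separated molecules, in electronic energy at ωB97M-V/def2-TZVP//B3LYP-D3(BJ)/def2-SVP in the gas phase. The blind forecast of 19.0 kcal/mol for the barrier in electronic energy above the separated molecules at ωB97M-V/def2-TZVP//B3LYP-D3(BJ)/def2-SVP in the gas phase was 2.0 kcal/mol too low, which counts as a hit.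

The same structures can then be taken through other levels. Level after level on the same structures (the saddle point and the minima on both sides, from B3LYP-D3(BJ)/def2-SVP), the barrier in electronic energy above the separated molecules in the gas phase reads 9.2 kcal/mol at B3LYP-D3(BJ)/def2-SVP, 12.3 kcal/mol at B3LYP/6-31G(d), 22.6 kcal/mol at M06-2X/6-31G(d), 19.4 kcal/mol at ωB97X-D/def2-SVP and 21.0 kcal/mol at ωB97M-V/def2-TZVP. Each level can also be compared with the level of the geometry. Set against B3LYP-D3(BJ)/def2-SVP, B3LYP/6-31G(d)//B3LYP-D3(BJ)/def2-SVP raises the barrier, counted from the separated molecules, by 3.1 kcal/mol; both barriers are in electronic energy in the gas phase. In the second comparison, set against B3LYP-D3(BJ)/def2-SVP, M06-2X/6-31G(d)//B3LYP-D3(BJ)/def2-SVP raises the barrier, counted from the separated molecules, by 13.4 kcal/mol; both barriers are in electronic energy in the gas phase. And in the third comparison, set against B3LYP-D3(BJ)/def2-SVP, ωB97X-D/def2-SVP//B3LYP-D3(BJ)/def2-SVP raises the barrier, counted from the separated molecules, by 10.2 kcal/mol; both barriers are in electronic energy in the gas phase.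

The medium comes last. At B3LYP-D3(BJ)/def2-SVP, in electronic energy, a conductor-like polarizable continuum model of acetonitrile in place of the gas phase lowers the barrier, counted from the separated molecules, by 2.4 kcal/mol. Likewise, at B3LYP-D3(BJ)/def2-SVP, in electronic energy, the SMD (solvation model based on density) continuum model of acetonitrile in place of the gas phase lowers the barrier, counted from the separated molecules, by 1.2 kcal/mol. For the other solvent, at B3LYP-D3(BJ)/def2-SVP, in electronic energy, a conductor-like polarizable continuum model of toluene in place of the gas phase lowers the barrier, counted from the separated molecules, by 1.1 kcal/mol. The last case is this: at B3LYP-D3(BJ)/def2-SVP, in electronic energy, the SMD (solvation model based on density) continuum model of toluene in place of the gas phase moves the barrier, counted from the separated molecules, by 0.0 kcal/mol: the two values count as about the same.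

The step ends with a reaction energy of -60.4 kcal/mol between the minima at the two ends of the path, in electronic energy at ωB97M-V/def2-TZVP//B3LYP-D3(BJ)/def2-SVP in the gas phase. It also has a reaction energy of -60.2 kcal/mol between the minima at the two ends of the path, in electronic energy at B3LYP-D3(BJ)/def2-SVP in the gas phase. The two sides show a reaction energy of -56.8 kcal/mol between the separate, relaxed molecules of the two sides, in electronic energy at ωB97M-V/def2-TZVP//B3LYP-D3(BJ)/def2-SVP in the gas phase. The blind forecast of -55.0 kcal/mol for the reaction energy in electronic energy between the separate, relaxed molecules of the two sides at ωB97M-V/def2-TZVP//B3LYP-D3(BJ)/def2-SVP in the gas phase was 1.8 kcal/mol too high, which counts as a hit.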